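`c1cncc(S[C:6]([O:2][CH2:4][CH:9]=[CH2:1])=[S:7])c1`

Groups at the reacting atoms, as drawn: C6 is a thiocarbonyl carbon, double-bonded to S7 and single-bonded to O2 and to a second sulfur, and that second sulfur sits on a pyridine ring, meta to the ring nitrogen. O2 carries an allyl chain: C4 is the methylene on oxygen, C9 the methine, and C1 the terminal methylene, with C9-C1 drawn double. The step as drawn: `c1cncc(S[C:6]([O:2][CH2:4][CH:9]=[CH2:1])=[S:7])c1>>c1cncc(S[C:6](=[O:2])[S:7][CH2:1][CH:9]=[CH2:4])c1`. As drawn, from left to right, this step is a concerted [3,3] rearrangement of an O-allylic thiono compound to the S-allylic thiolo compound. The atoms to keep in view run S7, C6, O2, C4, C9, C1, so the chain has S7 at one end and C1 at the other. S7-C1 forms and O2-C4 breaks. C6-O2 rises to a double bond, S7-C6 drops to a single bond, C4-C9 rises to a double bond, and C9-C1 drops to a single bond. At the saddle point these six atoms form a ring, in a boat shape. New on the right: C6 is a carbonyl carbon flanked by two sulfurs, and S7 bears the allyl chain through C1, with C4 as the terminal methylene. Gas phase, electronic energies, barriers from the reactant at its lowest located minimum; the geometries come from B3LYP-D3(BJ)/def2-SVP. Between M06-2X/def2-TZVP and ωB97M-V/def2-TZVP this step's barrier moves by -1.2 kcal/mol: from 31.5 kcal/mol to 30.3 kcal/mol. Among the 201 steps of its class computed alike the median move is -1.1 kcal/mol; between -1.5 kcal/mol and -0.6 kcal/mol lie eight of ten: this step lies inside that span. For a next step computed alike expect the barrier at ωB97M-V/def2-TZVP within 0.5 kcal/mol of its barrier at M06-2X/def2-TZVP plus the class's median: in the class itself that held for eight of ten or more of the steps. Taken as it is, this step's barrier at M06-2X/def2-TZVP misses the one at ωB97M-V/def2-TZVP by 1.2 kcal/mol; with the median added it reads 30.4 kcal/mol and misses by 0.1 kcal/mol: within the allowance. This step does not belong to the 201 steps counted.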